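`C[S@@:1]([CH2:6][CH3:2])=[N:9]C(=O)c1ccc(C(F)(F)F)cc1`

The reactant has a sulfur atom, S1, at its centre, and three groups sit on it: a methyl group, an ethyl group and the nitrogen N9. The ethyl group is attached through its methylene carbon C6, and the next carbon along, C2, is the methyl end of that group, with H2 among its hydrogens. N9 carries an acyl group, whose carbonyl carbon stands on a benzene ring with a trifluoromethyl group para to the carbonyl. The reaction as drawn is `C[S@@:1]([CH2:6][CH3:2])=[N:9]C(=O)c1ccc(C(F)(F)F)cc1>>[CH2:2]=[CH2:6].C[S:1][NH:9]C(=O)c1ccc(C(F)(F)F)cc1`. The step drawn here, read from left to right, is a syn elimination of a sulfilimine over five centres, the nitrogen taking the beta hydrogen, giving an alkene and a sulfenamide.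

The atoms in question form a chain: N9 is joined to S1, S1 to C6, C6 to C2 and C2 to H2, and the two ends of that chain, the former H2 and N9, share no bond on the left of the arrow. On the right stand two molecules: the alkene made of C2 and C6, and the sulfenamide, in which S1 keeps its methyl group and N9 holds the former H2, the acyl group and S1. H2-N9 forms, while H2-C2 and C6-S1 break. C2-C6 rises to a double bond. The sulfur-nitrogen bond is drawn double on the left and single on the right. The acyl group and the ring with its trifluoromethyl group take part in none of the drawn bond changes. What the drawing leaves open is how high the path climbs and in which order these bonds change.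

What follows is electronic energy at B3LYP-D3(BJ)/def2-SVP in the gas phase wherever nothing else is named, with each barrier counted from the minimum at the reactant end of the path. The bond orders are of Wiberg's kind, in the IAO basis. The atoms to look at are H2, N9, C2, C6 and S1. In the calculation, at 1% of the stretch of the path in which the bonds change the electronic energy at B3LYP-D3(BJ)/def2-SVP in the gas phase is 11.9 kcal/mol above the minimum at the reactant end of the path, with H2-N9 at 2.03 Å (bond order 0.05), H2-C2 at 1.10 Å (0.90), C6-S1 at 1.93 Å (0.84).

Where along that stretch does the transition state lie? The transition state comes at 52% of the stretch of the path in which the bonds change.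

How high does it stand? The computed climb comes out as a 26.7 kcal/mol barrier in electronic energy above the minimum at the reactant end of the path at B3LYP-D3(BJ)/def2-SVP in the gas phase. Beside it stands a 37.1 kcal/mol barrier in electronic energy above the minimum at the reactant end of the path at ωB97M-V/def2-TZVP//B3LYP-D3(BJ)/def2-SVP in the gas phase.

Do H2-C2 and H2-N9 change together or one after the other? Along the path H2-C2 and H2-N9 change together.

And which of these two has come further at the transition state? At the transition state, H2-C2 and H2-N9 are about equally far along.

The atoms to look at are then H2, N9, C2, C6 and S1 once more. In the calculation, at 95% of the stretch of the path in which the bonds change the electronic energy at B3LYP-D3(BJ)/def2-SVP in the gas phase is 6.5 kcal/mol above the minimum at the reactant end of the path, with H2-N9 at 1.03 Å (bond order 0.84), H2-C2 at 2.01 Å (0.05), C6-S1 at 2.76 Å (0.09).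

The point at 95% of that stretch is not the path's end: its energy stands 9.1 kcal/mol above the minimum at the product end of the path. The calculation gives a -2.6 kcal/mol reaction energy in electronic energy between the minima at the two ends of the path at B3LYP-D3(BJ)/def2-SVP in the gas phase. B3LYP-D3(BJ)/def2-SVP puts this step's reaction energy too low: on the same geometries ωB97M-V/def2-TZVP gives +3.2 kcal/mol. In electronic energy the step is therefore uphill, not downhill.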